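`Br[c:8]1[n:5][n:1][cH:6][n:10][n:9]1.C[C:7]#[CH:2]>>C[C:7]1=[CH:2][C@H:6]2[N:1]=[N:5][C@:8]1(Br)[N:9]=[N:10]2`

`COc1ccc(-[c:8]2[n:5][n:1][cH:6][n:10][n:9]2)cc1.C[C:7]#[CH:2]>>COc1ccc([C@@:8]23[N:5]=[N:1][C@@H:6]([N:10]=[N:9]2)[CH:2]=[C:7]3C)cc1`

Taken from left to right as drawn, each of the two reactions is a Diels-Alder reaction of an azine with an alkyne.

Both the bromo member and the 4-methoxyphenyl member start from the same alkyne, with a methyl group on C7 and a hydrogen on C2, and from a six-membered azine ring built of the same atoms, C8, N5, N1, C6, N10 and N9, with a hydrogen on C6. These two molecules make up the left-hand side of each reaction. The right-hand side holds a single bicyclic molecule, with C8 and C6 as its bridgehead atoms, joined by three bridges of two atoms each: N5 and N1, N9 and N10, C7 and C2. Two bonds are new on the right-hand side, C8-C7 and C6-C2, and no pair of atoms bonded on the left-hand side is separated on the right-hand side. Within the azine ring, C8-N5, C8-N9, N1-C6 and N10-C6 each drop to a single bond, while N5-N1 and N9-N10 each rise to a double bond. C7-C2 is a triple bond on the left-hand side and a double bond on the right-hand side. The one group that is changed sits on C8: a bromine atom in the bromo member, and in the 4-methoxyphenyl member a benzene ring joined to C8 through one ring carbon, with the methoxy group on the ring position opposite that carbon. On both sides this group stands directly on C8, an atom whose bonds change; on the right-hand side C8 also carries the new bond to C7.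

Reaction energies are ranked with their signs, the more negative being the lower, and not ranked at 1.0 kcal/mol or less apart; a reaction energy is, for both members, the difference between the separate, relaxed molecules of the two sides, left-hand side subtracted from right-hand side; what is compared throughout is the electronic reaction energy in the gas phase; at neither level is a structure relaxed again: reactants and products stand as optimised at B3LYP-D3(BJ)/def2-SVP.

The bromo member's reaction energy at B3LYP-D3(BJ)/def2-SVP amounts to -39.8 kcal/mol, the 4-methoxyphenyl member's to -33.7 kcal/mol; the two differ by 6.1 kcal/mol, with the bromo member the lower.

Taken at ωB97M-V/def2-TZVP, the reaction energy is -40.1 kcal/mol in the bromo member's case and -35.6 kcal/mol in the 4-methoxyphenyl member's; the difference comes to 4.5 kcal/mol, and the lower value belongs to the bromo member.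

Subtracting the bromo member's reaction energy from the 4-methoxyphenyl member's gives the energy of a formal exchange: the 4-methoxyphenyl member's reaction forwards, the bromo member's backwards.

The bromo member's reaction energy shifts by -0.3 kcal/mol between B3LYP-D3(BJ)/def2-SVP and ωB97M-V/def2-TZVP; the 4-methoxyphenyl member's shifts by -1.9 kcal/mol; the difference was +6.1 kcal/mol and becomes +4.5 kcal/mol: a change of 1.6 kcal/mol.

From 84 reactions of this class 100 pairs were formed and counted: this change of level shifts a reaction energy by 1.0 kcal/mol and the difference within a pair by 0.9 kcal/mol, median sizes; in eight pairs out of ten the difference changes by at most 1.2 kcal/mol; a lower member can be named at B3LYP-D3(BJ)/def2-SVP in 82 pairs: at ωB97M-V/def2-TZVP the same member is lower in 71, the other in none, and the call is too close in 11; the pairs counted for the class include this pair.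

For a pair of the class that was not counted, take the difference as it stands at B3LYP-D3(BJ)/def2-SVP and use that value at ωB97M-V/def2-TZVP: eight pairs out of ten stay within 1.2 kcal/mol; the lower member stays the lower in 71 of 82 pairs that can be ranked; single reaction energies are shifted more, but less than twice as much: 1.0 kcal/mol against 0.9 kcal/mol in the median; the counts compare one setting with the other and give no verdict on either level.

Held against that rule, this pair's difference changes by 1.6 kcal/mol, outside the rule's 1.2 kcal/mol; and the bromo member keeps the lower reaction energy from B3LYP-D3(BJ)/def2-SVP to ωB97M-V/def2-TZVP.

How often such an estimate holds was counted on some computed cases of the class; for further cases it may hold less often.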